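Start with what is on the page. The nitrone `CC/[N+:8]([O-:2])=[CH:4]/c1ccccc1` has a phenyl group and a hydrogen on C4 and an ethyl group on N8. N8 carries the formal positive charge, and O2, bonded to it, carries the formal negative charge. The alkyne `CS[C:9]#[CH:1]` is terminal: C1 bears a hydrogen, and C9 bears the methylthio group.

Any chemist would draw the same kind of ring closure here. C4 and O2 are the two ends of the nitrone that must pick up new bonds, and C1 and C9 are the two alkyne carbons that can receive them. Two bonds form, and the product is a five-membered ring holding N8, O2, C4 and both alkyne carbons. C4-N8 drops to a single bond, and the alkyne triple bond ends up as the ring double bond.

The fork lies in which end goes to which carbon. The path named substituted carbon at oxygen is `CC/[N+:8]([O-:2])=[CH:4]/c1ccccc1.CS[C:9]#[CH:1]>>CC[N:8]1[O:2][C:9](SC)=[CH:1][C@H:4]1c1ccccc1`. Here C4 bonds to C1 and O2 bonds to C9, and the methylthio group ends up on the ring carbon next to O2. The path named substituted carbon at carbon is `CC/[N+:8]([O-:2])=[CH:4]/c1ccccc1.CS[C:9]#[CH:1]>>CC[N:8]1[O:2][CH:1]=[C:9](SC)[C@@H:4]1c1ccccc1`. Here C4 bonds to C9 and O2 bonds to C1, and the methylthio group ends up on the ring carbon next to the phenyl-bearing C4.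

The forecaster reasoned that the sulfur would push electron density toward C1. It reasoned that C1 would then bond to the electrophilic carbon C4 and that O2 would close onto C9. Were O2 the attacking end, C9 should still be the site best able to accept it. The forecaster thought that a bond from C4 to C1 would also keep the phenyl and methylthio groups apart. The forecaster expected that the substituted carbon at oxygen path would have the lower barrier. It judged that a methylthio group of moderate donor strength would give a definite but limited gap.

What follows is electronic energy at ωB97M-V/def2-TZVP on geometries from B3LYP-D3(BJ)/def2-SVP in the gas phase, with each barrier counted from the separated molecules, wherever nothing else is named. The blind forecast that the substituted carbon at oxygen path would have the lower barrier does not hold: the barrier in electronic energy above the separated molecules at ωB97M-V/def2-TZVP//B3LYP-D3(BJ)/def2-SVP in the gas phase on the substituted carbon at carbon path, 13.9 kcal/mol, is lower than that on the substituted carbon at oxygen path, 15.8 kcal/mol. On the size of the gap, the blind forecast of 3.5 kcal/mol for the gap by which the substituted carbon at oxygen path would lie below the other, both barriers taken in electronic energy above the separated molecules at ωB97M-V/def2-TZVP//B3LYP-D3(BJ)/def2-SVP in the gas phase, came out 5.4 kcal/mol too large.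

Now to the two transition states, each with five reacting atoms in its ring. The charges are IAO charges and the bond orders are of Wiberg's kind, in the IAO basis, at B3LYP-D3(BJ)/def2-SVP. C4-C1 has made 39% of its change in bond order at the transition state of the substituted carbon at oxygen path, and O2-C9 has made 28% of its change in bond order. For the rival ring closure, C4-C9 has made 30% of its change in bond order at the transition state of the substituted carbon at carbon path, and O2-C1 has made 37% of its change in bond order. The transition state is early in both paths.

With both transition states in view, the barrier in electronic energy above the separated molecules at ωB97M-V/def2-TZVP//B3LYP-D3(BJ)/def2-SVP in the gas phase of the substituted carbon at carbon path lies 1.9 kcal/mol below that of the substituted carbon at oxygen path. The substituted carbon at carbon path is favoured over the substituted carbon at oxygen path, of the paths computed.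

What sets the two transition states apart? Start at the nitrone carbon, where the charge on C4 at the transition state of the substituted carbon at oxygen path, -0.03 e, and that at the transition state of the substituted carbon at carbon path, -0.02 e, are about the same. At the nitrone oxygen, the charge on O2 at the transition state of the substituted carbon at oxygen path, -0.44 e, is more negative than that at the transition state of the substituted carbon at carbon path, -0.40 e. The alkyne carbons on one path carry -0.27 e on C1 at the transition state of the substituted carbon at oxygen path and -0.16 e on C9. Those on the other carry -0.27 e on C9 at the transition state of the substituted carbon at carbon path and -0.17 e on C1.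

The two ring products can be compared as well, and the reaction energy in electronic energy between the separate, relaxed molecules of the two sides at ωB97M-V/def2-TZVP//B3LYP-D3(BJ)/def2-SVP in the gas phase on the substituted carbon at carbon path, -48.0 kcal/mol, is lower than that on the substituted carbon at oxygen path, -46.3 kcal/mol.

Two further barriers finish the comparison. The calculation also has a barrier on the substituted carbon at oxygen path of 10.4 kcal/mol in electronic energy above the separated molecules at B3LYP-D3(BJ)/def2-SVP in the gas phase. Beside it stands a barrier on the substituted carbon at carbon path of 9.4 kcal/mol in electronic energy above the separated molecules at B3LYP-D3(BJ)/def2-SVP in the gas phase.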